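`CCC[C@:8]1(c2ccccc2)[CH2:3][C:7](=O)[O:9]1`

C3-C8 and O9-C7 are the two bonds that have to be broken in `CCC[C@:8]1(c2ccccc2)[CH2:3][C:7](=O)[O:9]1>>CCC[C:8](c1ccccc1)=[O:9].O=[C:7]=[CH2:3]`. As drawn, from left to right, this step is a [2+2] cycloreversion of a beta-lactone to a ketene and a carbonyl compound. The left side is a single molecule, a lactone with a four-membered ring. The right side is two separate molecules, a ketone and ketene. In the lactone, the ring runs from the methylene carbon C3 to the carbonyl carbon C7, then through the ring oxygen O9 to C8, which closes back onto C3. C8 is the busy corner: it is a stereocentre carrying a phenyl ring and a propyl chain. C3 carries two hydrogens, C7 carries its carbonyl oxygen, and O9 has only its two ring neighbours. On the product side, C8-O9 rises to a double bond, the carbonyl of the ketone, with the phenyl ring and the propyl chain on its carbonyl carbon. The ketone has no stereocentre, so the chirality at C8 is gone. C3-C7 rises to a double bond as well, which leaves C7 with two double bonds, one to the methylene carbon C3 and one to its oxygen. No pair of atoms is newly joined: each new double bond stands between atoms that share a single bond in the ring. Only the level of the energy changes: the geometries are those of B3LYP-D3(BJ)/def2-SVP; the energies are electronic, in the gas phase; a reaction energy is the difference between the separate, relaxed molecules of the two sides. From M06-2X/def2-TZVP to ωB97M-V/def2-TZVP this step's reaction energy goes from 25.5 kcal/mol to 27.6 kcal/mol: the reaction energy shifts by +2.1 kcal/mol. Within the class, over 167 counted steps, the shift has its median at +1.6 kcal/mol; +1.0 kcal/mol to +2.1 kcal/mol holds eight of ten; among those counted, this step lies at the upper end of that span. As to a further step of the class, its reaction energy at M06-2X/def2-TZVP plus 1.6 kcal/mol stands for the one at ωB97M-V/def2-TZVP, usually to within 0.6 kcal/mol, as far as that span reaches from the median; it is the shift's spread that the margin measures: how near either level comes to the true value is another matter. This step by the rule: 25.5 kcal/mol plus 1.6 kcal/mol comes to 27.1 kcal/mol; at ωB97M-V/def2-TZVP the calculation gives 27.6 kcal/mol, 0.5 kcal/mol away, inside the margin.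

How often such an estimate holds was counted on some computed cases of the class; for further cases it may hold less often.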